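Let us start with what you can read straight off the drawings. Take `Br[C:4]#[N+:6][O-:3]`: a bromine sits on C4, C4 is joined to N6, and N6 carries O3, with a formal plus charge on nitrogen and a formal minus charge on oxygen. Now the other molecule, `CC(C)C(=O)[CH:7]=[CH2:5]`. Its double bond runs between C7 and C5. C7 carries the acyl group, a carbonyl with an isopropyl group behind it, and C5 is a methylene end.

What can these two do? The two ends of the chain, C4 and O3, each have to find a carbon of the double bond, and there are two ways to pair them. One way, C4-C7 forms and O3-C5 forms, and you arrive at `CC(C)C(=O)[C@H:7]1[CH2:5][O:3][N:6]=[C:4]1Br`. The substituted carbon C7 is now bonded to carbon, so call this the substituted carbon at carbon path. The other way, C4-C5 forms and O3-C7 forms, and you arrive at `CC(C)C(=O)[C@H:7]1[CH2:5][C:4](Br)=[N:6][O:3]1`. Here C7 is bonded to oxygen, so this is the substituted carbon at oxygen path. In each case C7-C5 drops to a single bond, and C4-N6 drops from a triple to a double bond. The transition states of both paths have the carbonyl group s-cis to the reacting C7-C5 double bond, and in each of them the reacting atoms form a ring of five atoms.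

What would you expect from the structures alone? The forecaster reasoned that bringing C4 with its bromine up to C7 with its acyl group would force a distorted approach. It expected the small oxygen end to slot beside the acyl group with little penalty. The forecaster argued that the larger lobe of the relevant alkene orbital should lie on C5. It reasoned that the carbon end of the chain should go there. The forecaster expected that the substituted carbon at oxygen path would have the lower barrier, and it guessed a size for the gap as well.

Now for the energies: what follows is electronic energy at ωB97M-V/def2-TZVP on geometries from B3LYP-D3(BJ)/def2-SVP in the gas phase wherever nothing else is named, with each barrier counted from the separated molecules. On the order of the two barriers, the blind forecast that the substituted carbon at oxygen path would have the lower barrier holds: the barrier in electronic energy above the separated molecules at ωB97M-V/def2-TZVP//B3LYP-D3(BJ)/def2-SVP in the gas phase on the substituted carbon at oxygen path, 6.0 kcal/mol, is lower than that on the substituted carbon at carbon path, 8.3 kcal/mol. The blind forecast of 2.5 kcal/mol for the gap by which the substituted carbon at oxygen path would lie below the other, both barriers taken in electronic energy above the separated molecules at ωB97M-V/def2-TZVP//B3LYP-D3(BJ)/def2-SVP in the gas phase, came out 0.2 kcal/mol too large, which counts as a hit.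

Next, walk along each path to its saddle point, and begin with the distances between the atoms that are meeting. On the substituted carbon at carbon path, where C7 meets C4 and C5 meets O3, the optimised structure has C4-C7 at 2.32 Å and O3-C5 at 2.25 Å at the transition state of the substituted carbon at carbon path. How far have those two bonds come? You need one definition for that: by bond order is meant the Wiberg bond order in the IAO basis, at B3LYP-D3(BJ)/def2-SVP. With that in hand, at the transition state of the substituted carbon at carbon path, O3-C5 and C4-C7 are about equally far along.

Turn now to the substituted carbon at oxygen path, where the pairs are swapped: C5 meets C4 and C7 meets O3. Its saddle point has C4-C5 at 2.24 Å and O3-C7 at 2.48 Å at the transition state of the substituted carbon at oxygen path.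

Which way does the fork go in the calculation? The substituted carbon at oxygen path is favoured over the substituted carbon at carbon path, of the paths computed. In numbers, the barrier in electronic energy above the separated molecules at ωB97M-V/def2-TZVP//B3LYP-D3(BJ)/def2-SVP in the gas phase of the substituted carbon at oxygen path lies 2.3 kcal/mol below that of the substituted carbon at carbon path.

What sets the two transition states apart? Ask one question at a time. How far have the forming bonds come on each path? The mean share of their change in bond order that the two forming bonds have made at the transition state of the substituted carbon at carbon path, 25%, and that at the transition state of the substituted carbon at oxygen path, 21%, are about the same. And how evenly do the two forming bonds move on each path? The synchronicity at the transition state of the substituted carbon at oxygen path, 0.76, is smaller than that at the transition state of the substituted carbon at carbon path, 0.97. Where do the saddle points stand on the way from reactants to products? The transition state is early in both paths.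

Now look at the far side of the fork, the two ring products you drew at the start. The reaction energy in electronic energy between the separate, relaxed molecules of the two sides at ωB97M-V/def2-TZVP//B3LYP-D3(BJ)/def2-SVP in the gas phase on the substituted carbon at carbon path, -55.1 kcal/mol, is higher than that on the substituted carbon at oxygen path, -58.1 kcal/mol.

Finally, go back to the level used for the geometries, where the barrier in electronic energy above the separated molecules at B3LYP-D3(BJ)/def2-SVP in the gas phase on the substituted carbon at oxygen path, 1.2 kcal/mol, is lower than that on the substituted carbon at carbon path, 3.4 kcal/mol.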